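Notes to self on the ring opening of `C[C:8]1=[CH:4][NH:2][C:5]1=O`. Two bonds have to go: C5-C8 breaks and N2-C4 breaks. Nothing new forms between the fragments. What is left of the ring becomes two separate molecules, `C[C:8]#[CH:4]` and `O=[C:5]=[NH:2]`. In the drawings, N2-C5 rises to a double bond, and C8-C4, drawn double in the ring, is drawn triple in the alkyne. The methyl group stays on C8 throughout, the carbonyl oxygen stays on C5, and N2 keeps its hydrogen. At the saddle point the reacting atoms N2, C4, C8 and C5 form a ring of four atoms.

The saddle point and the minima on both sides of it were optimised at B3LYP-D3(BJ)/def2-SVP; each other level named below is a single point on those structures. The questions I want answered for later: how high is the climb out of the reactant minimum, what number does each of the other levels put on it, and where does the product pair end up against the starting ring?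

Convention, stated once so I do not mix things up: what follows is electronic energy at B3LYP-D3(BJ)/def2-SVP in the gas phase wherever nothing else is named, with each barrier counted from the minimum at the reactant end of the path. At the geometry's own level the calculation finds a barrier of 52.0 kcal/mol in electronic energy above the minimum at the reactant end of the path at B3LYP-D3(BJ)/def2-SVP in the gas phase. Leaving the dispersion term out gives a barrier of 52.8 kcal/mol in electronic energy above the minimum at the reactant end of the path at B3LYP/def2-SVP//B3LYP-D3(BJ)/def2-SVP in the gas phase. Next in my list of levels comes a barrier of 54.1 kcal/mol in electronic energy above the minimum at the reactant end of the path at M06-2X/def2-TZVP//B3LYP-D3(BJ)/def2-SVP in the gas phase. The remaining single point yields a barrier of 54.0 kcal/mol in electronic energy above the minimum at the reactant end of the path at ωB97M-V/def2-TZVP//B3LYP-D3(BJ)/def2-SVP in the gas phase.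

Now the reaction energies, same order of levels. The two fragments come out with a reaction energy of 5.2 kcal/mol in electronic energy between the minima at the two ends of the path at B3LYP-D3(BJ)/def2-SVP in the gas phase. The run lacking the dispersion term has a reaction energy of 4.1 kcal/mol in electronic energy between the minima at the two ends of the path at B3LYP/def2-SVP//B3LYP-D3(BJ)/def2-SVP in the gas phase. Then there is a reaction energy of 2.1 kcal/mol in electronic energy between the minima at the two ends of the path at M06-2X/def2-TZVP//B3LYP-D3(BJ)/def2-SVP in the gas phase. The fourth value is a reaction energy of 4.8 kcal/mol in electronic energy between the minima at the two ends of the path at ωB97M-V/def2-TZVP//B3LYP-D3(BJ)/def2-SVP in the gas phase.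

Finally the shifts of the barrier against the geometry's own level, which is what I will want when I meet a number for this step quoted somewhere with only one level attached. On the dispersion term: at B3LYP-D3(BJ)/def2-SVP, in electronic energy, the D3(BJ) dispersion term moves the barrier, counted from the minimum at the reactant end of the path, by 0.8 kcal/mol, which counts as about the same. For the next level, set against B3LYP-D3(BJ)/def2-SVP, M06-2X/def2-TZVP//B3LYP-D3(BJ)/def2-SVP raises the barrier, counted from the minimum at the reactant end of the path, by 2.1 kcal/mol, both in electronic energy in the gas phase. And to close the list, set against B3LYP-D3(BJ)/def2-SVP, ωB97M-V/def2-TZVP//B3LYP-D3(BJ)/def2-SVP raises the barrier, counted from the minimum at the reactant end of the path, by 2.0 kcal/mol, both in electronic energy in the gas phase.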